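How do I read this step from its structures, and how far apart do two kinds of calculation put its barrier?

Let us read the groups straight off the drawing: `Cl[C:6]#[N+:7][O-:9].C=CCN1C(=O)[CH:8]=[CH:1]C1=O>>C=CCN1C(=O)[C@H:8]2[C:6](Cl)=[N:7][O:9][C@H:1]2C1=O`. As drawn, from left to right, this step is a 1,3-dipolar cycloaddition of a nitrile oxide to an alkene.

In the first molecule, `Cl[C:6]#[N+:7][O-:9]`, a chlorine sits on C6, and C6 is joined by a triple bond to N7. N7 carries a formal positive charge and bears O9, which carries a formal negative charge. The chain of three atoms C6, N7, O9 thus has chlorine at its carbon end and nothing further at its oxygen end.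

The second molecule, `C=CCN1C(=O)[CH:8]=[CH:1]C1=O`, is built on a five-membered imide ring. That ring holds one nitrogen, two carbonyl carbons and the alkene carbons C8 and C1. C8 and C1 each bear one hydrogen and each are bonded to a carbonyl carbon, and a double bond joins them. The ring nitrogen carries an allyl group, whose own double bond has no labels and stands unchanged in the product.

Now the bonds. Two bonds form, C6-C8 and O9-C1, one at each end of that chain. C8-C1 drops to a single bond. C6-N7 is drawn triple in the reactant and double in the product. The formal charges on N7 and O9 are gone as drawn.

What is new in `C=CCN1C(=O)[C@H:8]2[C:6](Cl)=[N:7][O:9][C@H:1]2C1=O` is a second five-membered ring, holding three carbons, one nitrogen and one oxygen, which shares one carbon-carbon bond with the imide ring. The chlorine stays on its carbon, and the two former alkene carbons are drawn as stereocentres.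

Gas phase, electronic energies, barriers from the complex of the two partners; the geometries come from B3LYP-D3(BJ)/def2-SVP. The two molecules first bind to a complex that lies 5.4 kcal/mol below them at M06-2X/def2-TZVP; from the separated molecules the saddle point stands at 8.8 kcal/mol: the barriers here count from the complex, where the climb starts. From M06-2X/def2-TZVP to ωB97M-V/def2-TZVP this step's barrier goes from 14.2 kcal/mol to 11.2 kcal/mol: by -3.0 kcal/mol. In its class, 1,474 steps computed alike, the same change comes to -2.7 kcal/mol in the median and to between -3.3 kcal/mol and -1.8 kcal/mol in eight of ten: this step lies inside that span. The barrier at M06-2X/def2-TZVP with the class's median added came within 0.9 kcal/mol of the barrier at ωB97M-V/def2-TZVP in eight of ten or more of these steps: allow for as much on a next step of the class. For this step too the sum came within the allowance: 11.5 kcal/mol, 0.3 kcal/mol from its barrier at ωB97M-V/def2-TZVP; with nothing added the two barriers lie 3.0 kcal/mol apart; this step is itself among the 1,474 steps counted.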